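On seeing `C[CH:5](O)CC(N)(N)[C:9](=O)[OH:6]` drawn beside `C[C:5]1(O)CC(N)(N)[C:9]1=O` and water, the forecaster thought of a single cyclic event among the named atoms. The drawn structures fix what has to happen. C5 carries a methyl group, a hydroxyl group and H5. C9 is the carboxyl carbon, and O6 is its hydroxyl oxygen. C5-C9 forms and a carbon ring of four members is closed. O6-H5 forms, C5-H5 breaks, C9-O6 breaks, and water departs. The whole change reads `C[CH:5](O)CC(N)(N)[C:9](=O)[OH:6]>>C[C:5]1(O)CC(N)(N)[C:9]1=O.[OH2:6]`.

The forecaster reasoned that nothing about this step should be easy. The hydrogen would have to pass from carbon to oxygen along a strongly bent path inside a small ring of atoms. The forecaster judged the carboxyl carbon to be sluggish toward a carbon nucleophile when nothing activates it. The cost of the small ketone ring was expected to be paid already at the saddle point. The forecaster thought that the hydroxyl and methyl groups on C5 would make the migrating hydrogen somewhat hydridic. The two amino groups next to C9 were expected to help the bond to O6 loosen. In the forecaster's view these effects would soften the intrinsic cost of a four-centre process and would leave it standing. A very high barrier was therefore expected.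

The forecaster argued that a strong carbon-oxygen bond would be traded for a weaker carbon-carbon bond. The forecaster concluded that the transition state should resemble the product. The bond from C5 to the hydrogen was expected to be considerably stretched there, and the new bond from the hydrogen to O6 was expected to be advanced.

The calculation can now be taken item by item, beginning with geometry. The reacting atoms C5, H5, O6 and C9 form a ring of four atoms at the saddle point. For the bond that releases the hydrogen, the optimised structures show C5-H5 measuring 1.11 Å at the reactant end of the path and C5-H5 measuring 1.56 Å at the transition state. On this distance, the forecast of 1.48 Å for C5-H5 came out 0.08 Å too short, which counts as a hit. The bond that receives the hydrogen appears with O6-H5 measuring 1.15 Å, against O6-H5 measuring 0.97 Å at the product end of the path. The blind forecast of 1.24 Å for O6-H5 at the transition state came out 0.09 Å too long, which counts as a hit. The two heavy-atom bonds complete the ring: the saddle point has C5-C9 measuring 2.14 Å and C9-O6 measuring 1.68 Å.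

The energy is the next question, and it needs a convention: barriers are counted from the minimum at the reactant end of the path; unless something else is named they are given in electronic energy, in the gas phase, at ωB97M-V/def2-TZVP//B3LYP-D3(BJ)/def2-SVP. The climb to this four-atom ring comes out as a barrier of 90.7 kcal/mol in electronic energy above the minimum at the reactant end of the path at ωB97M-V/def2-TZVP//B3LYP-D3(BJ)/def2-SVP in the gas phase. For the height of the step, the blind forecast of 70.0 kcal/mol for the barrier in electronic energy above the minimum at the reactant end of the path at ωB97M-V/def2-TZVP//B3LYP-D3(BJ)/def2-SVP in the gas phase came out 20.7 kcal/mol too low. The other end of the path gives a reaction energy in electronic energy between the minima at the two ends of the path at ωB97M-V/def2-TZVP//B3LYP-D3(BJ)/def2-SVP in the gas phase that comes to 29.0 kcal/mol.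

What remains is how far each bond has come at the saddle point. Here the charges are IAO charges and the bond orders are of Wiberg's kind, in the IAO basis, at B3LYP-D3(BJ)/def2-SVP. For the hydrogen transfer, C5-H5 has covered 71% of the way to its product bond order at the transition state, and O6-H5 has covered 57% of the way to its product bond order. For the heavy atoms, C5-C9 has covered 35% of the way to its product bond order, and C9-O6 has covered 51% of the way to its product bond order. Over the set, the four forming and breaking bonds have made 53% of their change in bond order on average. As to where this places the saddle point along the path, the blind forecast that the transition state would be late does not hold: this is a central transition state.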